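The question is how far the barrier of this one step differs from one level of theory to the next, on a single set of optimised structures.

The step is `COC(=O)Oc1ccc([C:5]#[N+:1][S-:8])cc1.Cl[C:2]#[CH:4]>>COC(=O)Oc1ccc(-[c:5]2[n:1][s:8][cH:4][c:2]2Cl)cc1`. On the left, C5 carries a benzene ring with the methyl carbonate group at the ring position opposite, and C5 is triply bonded to N1, which carries S8. In the other molecule, C2 carries the chlorine and C4 carries the hydrogen, with a triple bond between them. As drawn, from left to right, this step is a 1,3-dipolar cycloaddition of a nitrile sulfide to an alkyne. Two bonds form, C5-C2 and S8-C4. The product as drawn holds a five-membered ring of three carbons, one nitrogen and one sulfur, with the chlorine on the carbon next to the one bearing the benzene ring.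

The saddle point and the minima on both sides were optimised at B3LYP-D3(BJ)/def2-SVP, and each further level is a single point on those geometries. What does each further level do to the barrier? How high does the barrier then stand at each level? And what becomes of the reaction energy? Energies are given in electronic energy at B3LYP-D3(BJ)/def2-SVP in the gas phase, unless something else is named, and a barrier is counted from the separated molecules.

The shifts come first, one functional after another and, within a functional, one basis set after another. For the first single point, set against B3LYP-D3(BJ)/def2-SVP, M06-2X/6-31G(d)//B3LYP-D3(BJ)/def2-SVP raises the barrier, counted from the separated molecules, by 4.5 kcal/mol, both in electronic energy in the gas phase. Turning to another functional, set against B3LYP-D3(BJ)/def2-SVP, ωB97X-D/def2-SVP//B3LYP-D3(BJ)/def2-SVP raises the barrier, counted from the separated molecules, by 4.0 kcal/mol, both in electronic energy in the gas phase. With that functional kept and the basis set exchanged, set against B3LYP-D3(BJ)/def2-SVP, ωB97X-D/def2-TZVP//B3LYP-D3(BJ)/def2-SVP raises the barrier, counted from the separated molecules, by 6.6 kcal/mol, both in electronic energy in the gas phase. The remaining single point uses that same basis set with another functional, and here set against B3LYP-D3(BJ)/def2-SVP, ωB97M-V/def2-TZVP//B3LYP-D3(BJ)/def2-SVP raises the barrier, counted from the separated molecules, by 3.9 kcal/mol, both in electronic energy in the gas phase.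

Now the barriers themselves, in the same order of levels. In the calculation, the level of the optimisation carries a barrier in electronic energy above the separated molecules at B3LYP-D3(BJ)/def2-SVP in the gas phase that comes to 8.4 kcal/mol. The first single point has a barrier in electronic energy above the separated molecules at M06-2X/6-31G(d)//B3LYP-D3(BJ)/def2-SVP in the gas phase that comes to 12.9 kcal/mol. Next stands a barrier in electronic energy above the separated molecules at ωB97X-D/def2-SVP//B3LYP-D3(BJ)/def2-SVP in the gas phase that comes to 12.4 kcal/mol. Exchanging the basis set there brings a barrier in electronic energy above the separated molecules at ωB97X-D/def2-TZVP//B3LYP-D3(BJ)/def2-SVP in the gas phase that comes to 15.0 kcal/mol. The remaining single point closes the series with a barrier in electronic energy above the separated molecules at ωB97M-V/def2-TZVP//B3LYP-D3(BJ)/def2-SVP in the gas phase that comes to 12.3 kcal/mol.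

Now the reaction energies, taken in the same order, between the same two sides. The calculation opens here with a reaction energy of -83.7 kcal/mol in electronic energy between the separate, relaxed molecules of the two sides at B3LYP-D3(BJ)/def2-SVP in the gas phase. The single points of the first pair carry a reaction energy of -86.6 kcal/mol in electronic energy between the separate, relaxed molecules of the two sides at M06-2X/6-31G(d)//B3LYP-D3(BJ)/def2-SVP in the gas phase and a reaction energy of -89.6 kcal/mol in electronic energy between the separate, relaxed molecules of the two sides at ωB97X-D/def2-SVP//B3LYP-D3(BJ)/def2-SVP in the gas phase. Those of the second pair carry a reaction energy of -87.7 kcal/mol in electronic energy between the separate, relaxed molecules of the two sides at ωB97X-D/def2-TZVP//B3LYP-D3(BJ)/def2-SVP in the gas phase and a reaction energy of -90.5 kcal/mol in electronic energy between the separate, relaxed molecules of the two sides at ωB97M-V/def2-TZVP//B3LYP-D3(BJ)/def2-SVP in the gas phase.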